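Looking at `C[O:9][C:1](N)(N)[CH2:2][NH2:8]` and `C[O:9][CH2:2][C:1](N)(N)[NH2:8]`, the forecaster thought of a swap of two groups between neighbouring carbons. The methoxy oxygen O9 is bonded to C1 in the starting material and to C2 in the product. The amino nitrogen N8 goes the other way. C1-O9 and C2-N8 break, C1-N8 and C2-O9 form, and the four reacting atoms make up a ring of four at the transition state.

The forecaster reasoned that such a double shift across a carbon-carbon bond should be costly by nature. It thought that the two amino groups left on C1 would support a positive centre there once O9 pulls away, and that this should take something off the usual price. The forecaster argued that N8 could hand its lone pair to that carbon, so the new bond to C1 was expected to be the tighter of the two forming bonds. The plain methylene C2 was thought to be the poorer place to receive oxygen, so the forecaster expected the new bond from O9 to C2 to be the longer one. The forecaster judged both sides to be about equal in stability, so it expected a transition state in the middle of the path.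

Now to the optimised saddle point, starting with the nitrogen that moves to C1. The structure has a C1-N8 distance of 2.18 Å at the transition state. The forecast of 2.05 Å for C1-N8 came out 0.13 Å too short, which counts as a hit. On the oxygen side the same geometry shows a C2-O9 distance of 1.89 Å. For this contact, the forecast of 2.15 Å for C2-O9 came out 0.26 Å too long. The guess that C1-N8 would be the tighter forming bond and C2-O9 the longer one did not hold. The two old bonds complete the ring: the calculation finds a C1-O9 distance of 2.38 Å and a C2-N8 distance of 1.92 Å.

How far has each bond come at that point? A note on the measure: charges are IAO charges and bond orders are Wiberg bond orders in the IAO basis, at B3LYP-D3(BJ)/def2-SVP. Among the breaking bonds, C1-O9 has covered 94% of the way to its product bond order at the transition state, while C2-N8 has covered 58% of the way to its product bond order. Among the forming bonds, C1-N8 has covered 27% of the way to its product bond order, and C2-O9 has covered 40% of the way to its product bond order. Over the whole ring, on average the four forming and breaking bonds stand at 55% of their change in bond order. As to where the saddle point sits on the path, the blind forecast that the transition state would be central holds: this is a central transition state.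

What remains is the height of the climb. The convention is this: barriers are counted from the minimum at the reactant end of the path; unless something else is named they are given in electronic energy, in the gas phase, at ωB97M-V/def2-TZVP//B3LYP-D3(BJ)/def2-SVP. The two ends of the path are linked by a reaction energy in electronic energy between the minima at the two ends of the path at ωB97M-V/def2-TZVP//B3LYP-D3(BJ)/def2-SVP in the gas phase that comes to -1.1 kcal/mol. With the geometry method itself the swap has a barrier of 78.8 kcal/mol in electronic energy above the minimum at the reactant end of the path at B3LYP-D3(BJ)/def2-SVP in the gas phase. A second functional returns a barrier of 85.4 kcal/mol in electronic energy above the minimum at the reactant end of the path at M06-2X/def2-TZVP//B3LYP-D3(BJ)/def2-SVP in the gas phase. The reference treatment yields a barrier of 83.1 kcal/mol in electronic energy above the minimum at the reactant end of the path at ωB97M-V/def2-TZVP//B3LYP-D3(BJ)/def2-SVP in the gas phase. Against that value, the blind forecast of 52.0 kcal/mol for the barrier in electronic energy above the minimum at the reactant end of the path at ωB97M-V/def2-TZVP//B3LYP-D3(BJ)/def2-SVP in the gas phase came out 31.1 kcal/mol too low.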